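`CC(C)C[C:3]#[C:4][CH2:2][N+:5](C)(C)[O-:9]`

For the step below, which bonds change between which atoms, what is its barrier, and what allowance carries over to a next step of its class? The nitrogen N5 carries two methyl groups, the oxygen O9 and the methylene carbon C2, with a formal positive charge on N5 and a formal negative charge on O9; C2 is joined to the alkyne carbon C4, and the second alkyne carbon, C3, bears an isobutyl group. The reaction as drawn is `CC(C)C[C:3]#[C:4][CH2:2][N+:5](C)(C)[O-:9]>>CC(C)C[C:3](=[C:4]=[CH2:2])[O:9][N:5](C)C`. As drawn, from left to right, this step is a [2,3] shift of propargylamine N-oxides to O-allenyl hydroxylamines. C3-O9 is the new bond, joining the oxygen to the alkyne carbon that bears the isobutyl group, and C2-N5 breaks, which parts the nitrogen from the methylene carbon. C3-C4 drops to a double bond, and C4-C2 rises to a double bond. In the product, C3, C4 and C2 form an allene with a terminal methylene at C2, C3 bears O9 beside the isobutyl group, and the nitrogen-oxygen unit has lost both formal charges. Counted from the reactant at its lowest located minimum: electronic energies, gas phase, geometries from B3LYP-D3(BJ)/def2-SVP throughout. From B3LYP/def2-SVP to B3LYP-D3(BJ)/def2-SVP this step's barrier goes from 13.8 kcal/mol to 13.5 kcal/mol: by -0.3 kcal/mol. Computed alike, 36 steps of its class show a median move of 0.0 kcal/mol; eight of ten of those steps lie between -1.3 kcal/mol and +0.3 kcal/mol: this step lies inside that span. The class's median move, 0.0 kcal/mol, is slight, and the allowance is what counts; what carries over to a next step computed alike is the barrier at B3LYP/def2-SVP plus the class's median, with an allowance of 1.3 kcal/mol, as an estimate of the barrier at B3LYP-D3(BJ)/def2-SVP: eight of ten or more of the counted steps lay inside. With nothing added this step's barriers at B3LYP/def2-SVP and at B3LYP-D3(BJ)/def2-SVP lie 0.3 kcal/mol apart; after the median is added the sum, 13.8 kcal/mol, stands 0.3 kcal/mol away, within the allowance. This step is one of the 36 steps counted. With the geometries unchanged, a better level, ωB97M-V/def2-TZVP, gives this step a barrier of 23.7 kcal/mol.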